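`C/[CH:2]=[CH:6]/Cl.Clc1ccc([C:7](=[O:8])[O:4][OH:9])cc1>>C[C@H:2]1[C@H:6](Cl)[O:9]1.Clc1ccc([C:7]([OH:8])=[O:4])cc1`

`C/[CH:2]=[CH:6]/CC#N.Clc1ccc([C:7](=[O:8])[O:4][OH:9])cc1>>C[C@@H:2]1[C@@H:6](CC#N)[O:9]1.Clc1ccc([C:7]([OH:8])=[O:4])cc1`

Each of the two reactions drawn here, read from left to right, is an epoxidation of an alkene by a peracid (the Prilezhaev reaction).

Both reactions use the same oxidant and the same reacting atoms. The oxidant is a peracid on a benzene ring, with a chlorine para to the peracid group. Its chain starts at C7, which carries the carbonyl oxygen O8, and runs through O4 to O9, and O9 holds the hydrogen H9. The alkene in each case is the double bond C2-C6, with a methyl group on C2.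

O9 is the atom handed over to the alkene: C2-O9 and C6-O9 form, and O9-O4 breaks. The hydrogen changes oxygens: O9-H9 breaks and H9-O8 forms. C2-C6 drops to a single bond, O4-C7 rises to a double bond, and C7-O8 drops to a single bond, so O8 ends up as the hydroxyl oxygen of a carboxylic acid and O4 as its carbonyl oxygen.

The one change is the group on C6. In the chloro member a chlorine atom sits on C6. In the cyanomethyl member C6 carries a methylene, and that methylene bears a cyano group. C6 gains a bond to O9, so the changed group stands directly on a reacting atom.

The products are an epoxide, a three-membered ring of two carbons and one oxygen, and para-chlorobenzoic acid. The epoxide carries the methyl group and, on its other ring carbon, the chlorine in the chloro member or the cyanomethyl group in the cyanomethyl member.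

Which barrier is the lower is said only for gaps over 1.0 kcal/mol; both members' barriers are counted from the separated molecules; the kind of energy and the level stay the same throughout: electronic energy, at B3LYP-D3(BJ)/def2-SVP; both media are asked on one set of geometries, optimised in the gas phase.

The barriers in the gas phase are 12.9 kcal/mol for the chloro member and 11.5 kcal/mol for the cyanomethyl member: the cyanomethyl member has the lower one, by 1.4 kcal/mol.

The chloro member comes to a barrier of 10.8 kcal/mol in a conductor-like polarizable continuum model of acetonitrile, the cyanomethyl member to one of 9.3 kcal/mol; the gap is 1.5 kcal/mol, and the lower barrier is the cyanomethyl member's.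

Between the gas phase and the conductor-like model of acetonitrile the two barriers move by -2.1 kcal/mol (the chloro member) and -2.2 kcal/mol (the cyanomethyl member): the gap (the cyanomethyl member's barrier less the chloro member's) goes from -1.4 kcal/mol to -1.5 kcal/mol and so moves by 0.1 kcal/mol.

Over 539 counted pairs, made of 397 reactions of this class, 1.7 kcal/mol is the median size of a barrier's move and 0.5 kcal/mol that of a gap's; eight of ten gaps move by 1.3 kcal/mol or less; 380 of the pairs have a gap that is called in the gas phase: in the conductor-like model of acetonitrile the order is kept in 320 of these, turned round in 3 and too close to call in 57; this pair is one of those counted.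

Where a further pair of the class comes in, take the gap in the gas phase as the estimate of the gap in the conductor-like model of acetonitrile, usually to within 1.3 kcal/mol; a barrier by itself moves by 1.7 kcal/mol in the median, at least twice as far as a gap (0.5 kcal/mol); these numbers are on the change of medium alone, not on how true the continuum model is.

Worked on this pair: a move of 0.1 kcal/mol, within the 1.3 kcal/mol that eight of ten keep; the order of the two holds, with the cyanomethyl member the lower in the gas phase as in the conductor-like model of acetonitrile.

How often such an estimate holds was counted on some computed cases of the class; for further cases it may hold less often.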